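Which bonds have to be made and broken in `C[C@@H:9]1[CH2:6][c:8]2[cH:11][cH:10][cH:4][cH:1][c:5]21>>C/[CH:9]=[c:5]1/[c:8](=[CH2:6])[cH:11][cH:10][cH:4][cH:1]1`?

The step drawn here, read from left to right, is an electrocyclic ring opening of a cyclobutene.

One bond breaks, C9-C6, and no bond forms between atoms that were unbonded. Each other change lies in the order of a bond present on both sides of the arrow. All hydrogen atoms stay on the carbons that bear them in the reactant.

What is the reactant? The molecule `C[C@@H:9]1[CH2:6][c:8]2[cH:11][cH:10][cH:4][cH:1][c:5]21` is a benzene ring with a four-membered ring fused to it. The four-membered ring holds C9, C6, C8 and C5, and C8-C5 is the edge shared by the two rings. The other benzene carbons run C11, C10, C4, C1 from C8 round to C5, and each of them bears one hydrogen.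

What sits at the atoms of the four-membered ring? C9 is a stereocentre: it bears a methyl group and one hydrogen, and it is bonded to C6 and C5. C6 is a methylene group between C9 and C8. C8 and C5 bear no hydrogen and no substituent.

What is new in the product `[CH2:6]=[c:8]1[cH:11][cH:10][cH:4][cH:1]/[c:5]1=[CH:9]\C`? The four-membered ring is gone, and the six-membered carbon ring remains. C9-C5 rises to a double bond, and C8-C6 rises to a double bond, which gives two exocyclic double bonds on neighbouring ring atoms. C6 is now a methylene end on C8, and C9 now bears its methyl group and hydrogen at the end of a double bond, as a stereocentre no longer. Within the ring, C8-C5 drops to a single bond and C8-C11 drops to a single bond, while C11-C10 rises to a double bond and C4-C1 rises to a double bond. The methyl group on C9 is drawn on the same side of the C9-C5 double bond as C1, across from C8.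

Both barriers count from the reactant at its lowest located minimum, at B3LYP-D3(BJ)/def2-SVP, with geometries and harmonic frequencies of that level, as an ideal gas at 298.15 K and 1 atm; in this class one molecule passes through the saddle point. From electronic to Gibbs free energy a barrier adds three changes: zero-point energy, thermal enthalpy, and entropy times minus the temperature. 39.7 kcal/mol in electronic energy, 36.6 kcal/mol in free energy: a correction of -3.1 kcal/mol. One molecule keeps its translation and nearly all its rotation: the entropy term alone comes to -0.8 kcal/mol. 208 reactions of the class are counted: their median correction is -1.8 kcal/mol, and four of five run from -2.5 kcal/mol to -1.3 kcal/mol; here it lies under that range. A margin of 0.7 kcal/mol around the electronic barrier less 1.8 kcal/mol took in at least four in five of these reactions: keep it for a further reaction. What the median correction gives here, 37.9 kcal/mol, misses the computed 36.6 kcal/mol by 1.3 kcal/mol: outside the margin.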